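`N#C[C:7]1=[C:6](C#N)[C@:9]2(c3cccc(Cl)c3)[CH:3]=[CH:11][C@H:2]1[CH2:4][CH2:10]2`

The question is what becomes of C9-C10 and C2-C4 in `N#C[C:7]1=[C:6](C#N)[C@:9]2(c3cccc(Cl)c3)[CH:3]=[CH:11][C@H:2]1[CH2:4][CH2:10]2>>N#C[c:7]1[c:6](C#N)[c:9](-c2cccc(Cl)c2)[cH:3][cH:11][cH:2]1.[CH2:4]=[CH2:10]`, which other bonds between the labelled atoms change in the same step, and what barrier the step has. The step drawn here, read from left to right, is a retro-Diels-Alder loss of an alkene from a bicyclooctadiene to an arene.

C9-C10 and C2-C4 break, and no new bond joins atoms that are apart in the reactant. C4-C10 rises to a double bond. C9-C6, C9-C3, C7-C2 and C2-C11 gain double-bond character. C6-C7 and C11-C3 are the two drawn double bonds of the reactant.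

The reactant has two bridgehead carbons, C9 and C2, linked by three two-carbon bridges: C6 and C7, C3 and C11, C10 and C4. C9 bears a chlorophenyl group with its chlorine meta to the point of attachment, and C2 bears one hydrogen. C6 and C7 each carry a cyano group, C3 and C11 each carry one hydrogen, and C10 and C4 are the methylene groups of the saturated bridge. C9 and C2 are drawn as stereocentres. The chlorophenyl ring and the cyano groups take no part in the list of changing bonds.

The products are `N#C[c:7]1[cH:2][cH:11][cH:3][c:9](-c2cccc(Cl)c2)[c:6]1C#N` and ethene, `[CH2:4]=[CH2:10]`. New in the first is a six-membered benzene ring of C9, C6, C7, C2, C11 and C3, with the chlorophenyl group on C9, the cyano groups on C6 and C7, and one hydrogen each on C2, C3 and C11. Neither C9 nor C2 is a stereocentre there. C4 and C10 now form a separate molecule, each with two hydrogens.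

Barriers from the reactant at its lowest located minimum, in electronic energy, in the gas phase, on geometries optimised at B3LYP-D3(BJ)/def2-SVP. 31.8 kcal/mol at M06-2X/def2-TZVP, 35.2 kcal/mol at ωB97M-V/def2-TZVP: this step's barrier moves by +3.4 kcal/mol between the two. Over 112 steps of the class, computed alike, that change has a median of +3.2 kcal/mol; its middle eight tenths run from +2.9 kcal/mol to +3.5 kcal/mol: this step lies inside that span. What to allow for on a next step of this class computed alike: 0.3 kcal/mol around the barrier at M06-2X/def2-TZVP with the class's median added, as in eight of ten or more of these steps. For this step too the sum came within the allowance: 35.0 kcal/mol, 0.2 kcal/mol from its barrier at ωB97M-V/def2-TZVP; without the median added the miss is 3.4 kcal/mol; this step is one of the 112 steps counted.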